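Start with the drawing. The reactant `C[N:5](C[C:1](N)=[O:8])[C:9]#N` is a cyanamide: the nitrogen N5 carries a methyl group, the cyano carbon C9 and a methylene group, and that methylene leads on to the primary amide carbon C1 with its oxygen O8. The product `C[N:5]1C[C@@:1]1(N)[O:8][C:9]#N` looks quite different. N5, the methylene carbon and C1 now make a ring of three atoms, C1 keeps its amino group, and O8 holds the cyano carbon as a cyanate.

Reading one drawing against the other gives the bond changes. N5-C1 forms, and this new bond closes the small ring. C9-O8 forms, which puts the cyano group on oxygen. N5-C9 breaks, so the cyano group leaves the nitrogen. C1-O8 drops to a single bond. The four reacting atoms N5, C1, O8 and C9 make a ring of four atoms at the transition state, and the cyano group is handed across it from nitrogen to oxygen.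

Is there a set of related reactions to lean on for numbers?

The class is defined by the bonds that form, break and change their bond order (N5-C1 and C9-O8 form, N5-C9 breaks, and C1-O8 changes its bond order), by one reactant molecule and by the RGD1 data set, computed anew at B3LYP-D3(BJ)/def2-SVP; nothing else is shared by rule. The numbers of the class are counted over the 33 reactions of this class from the RGD1 data set that we have computed anew, each with a path of our own that joins its two ends.

How close do the atoms sit at the saddle points in that set? For the ring-closing bond the spread runs from a 10th-percentile N5-C1 length of 1.45 Å at the transition states of the class to a 90th-percentile N5-C1 length of 1.60 Å. For the bond to oxygen the set has a 10th-percentile C9-O8 length of 1.60 Å.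

What does that set say for our own compound, and what does the optimised saddle point have? For the ring closure, the class card's estimate of 1.49 Å for N5-C1 at the transition state, made without this reaction, came out 0.12 Å too short. For the bond from the cyano carbon to oxygen, the class card's estimate of 1.82 Å for C9-O8 at the transition state, made without this reaction, came out 0.30 Å too long. For the bond that is given up, the class card's estimate of 1.73 Å for N5-C9 at the transition state, made without this reaction, came out 0.14 Å too long. The optimised structure itself shows 1.61 Å for N5-C1 and 1.52 Å for C9-O8 and 1.59 Å for N5-C9 at the transition state. As to where it lies on the path, this is a central transition state.

Now the question a synthetic chemist cares about: how high is the hill? A word on conventions comes ahead of the energies: energies are given in electronic energy at ωB97M-V/def2-TZVP//B3LYP-D3(BJ)/def2-SVP in the gas phase, unless something else is named, and a barrier is counted from the minimum at the reactant end of the path.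

The anchor is a median barrier of the class of 67.8 kcal/mol in electronic energy above the minimum at the reactant end of the path. Toward the easy end of the set stands a 10th-percentile barrier of the class of 59.5 kcal/mol. The set also has a median reaction energy of the class of 32.7 kcal/mol in electronic energy.

How did the forecast for this compound turn out? Here the class card's estimate of 67.7 kcal/mol for the barrier in electronic energy above the minimum at the reactant end of the path at ωB97M-V/def2-TZVP//B3LYP-D3(BJ)/def2-SVP in the gas phase, made without this reaction, came out 13.5 kcal/mol too low. How good is such a forecast across the set? The count over those reactions gives a mean absolute error of 6.2 kcal/mol for the card's own estimate of the barrier in electronic energy (the median of the other members), each member left out in turn.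

That leaves the figures for this cyanamide alone. The product end of the path comes with a reaction energy of 43.3 kcal/mol in electronic energy between the minima at the two ends of the path at ωB97M-V/def2-TZVP//B3LYP-D3(BJ)/def2-SVP in the gas phase. For the climb to the four-atom ring, the calculation finds an 81.2 kcal/mol barrier in electronic energy above the minimum at the reactant end of the path at ωB97M-V/def2-TZVP//B3LYP-D3(BJ)/def2-SVP in the gas phase.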